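For the step `O=c1o[cH:6][cH:1][cH:7][cH:3]1.CO/[CH:9]=[CH:5]/[N+](=O)[O-]>>CO[C@@H:9]1[C@@H:6]2OC(=O)[C@@H:3]([CH:7]=[CH:1]2)[C@H:5]1[N+](=O)[O-]`, how high is the barrier, and how far does that number differ from one level of theory to another on one set of geometries?

Two bonds have to be made, C3-C5 and C6-C9, and no bond has to break outright. In `O=c1[cH:3][cH:7][cH:1][cH:6]o1` the four carbons C3, C7, C1 and C6 run in a row; C3 is bonded to the carbonyl carbon and C6 to the ring oxygen. In `CO/[CH:9]=[CH:5]/[N+](=O)[O-]` C5 carries the nitro group and C9 the methoxy group. C3-C7 drops to a single bond, C1-C6 drops to a single bond, C5-C9 drops to a single bond, and C7-C1 rises to a double bond. In the product the atoms C3, C7, C1, C6, C9 and C5 form a new six-membered carbon ring, and the carbonyl carbon with the ring oxygen bridges C3 and C6. The step drawn here, read from left to right, is a Diels-Alder reaction of a 2-pyrone with an alkene.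

The saddle point and the minima on both sides were optimised at B3LYP-D3(BJ)/def2-SVP in the gas phase; every other level here is a single point on those geometries. Three questions stay open. How high is the barrier at the level of the geometry? What do the other levels give for that same saddle point? And how far, and in which direction, does each lie from the reference?

What follows is electronic energy at B3LYP-D3(BJ)/def2-SVP in the gas phase wherever nothing else is named, with each barrier counted from the separated molecules. On that footing the step has a 19.2 kcal/mol barrier in electronic energy above the separated molecules at B3LYP-D3(BJ)/def2-SVP in the gas phase. Now the single points, one level after another. The calculation assigns the step a 30.6 kcal/mol barrier in electronic energy above the separated molecules at B3LYP/def2-SVP//B3LYP-D3(BJ)/def2-SVP in the gas phase. The next single point carries a 23.4 kcal/mol barrier in electronic energy above the separated molecules at M06-2X/def2-TZVP//B3LYP-D3(BJ)/def2-SVP in the gas phase. The remaining single point shows a 27.2 kcal/mol barrier in electronic energy above the separated molecules at ωB97X-D/def2-TZVP//B3LYP-D3(BJ)/def2-SVP in the gas phase.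

Reactants and product differ in energy as well, and the same four levels can be asked for that difference. At the level of the geometry the step has a reaction energy in electronic energy between the separate, relaxed molecules of the two sides at B3LYP-D3(BJ)/def2-SVP in the gas phase that comes to -18.5 kcal/mol. The first single point returns a reaction energy in electronic energy between the separate, relaxed molecules of the two sides at B3LYP/def2-SVP//B3LYP-D3(BJ)/def2-SVP in the gas phase that comes to -9.2 kcal/mol. The second brings a reaction energy in electronic energy between the separate, relaxed molecules of the two sides at M06-2X/def2-TZVP//B3LYP-D3(BJ)/def2-SVP in the gas phase that comes to -20.5 kcal/mol. The third comes with a reaction energy in electronic energy between the separate, relaxed molecules of the two sides at ωB97X-D/def2-TZVP//B3LYP-D3(BJ)/def2-SVP in the gas phase that comes to -19.7 kcal/mol.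

Now the offsets of the barrier, taken in the same order. For the pair of levels that differs by the dispersion term, at B3LYP-D3(BJ)/def2-SVP, in electronic energy, the D3(BJ) dispersion term lowers the barrier, counted from the separated molecules, by 11.4 kcal/mol. With B3LYP-D3(BJ)/def2-SVP as the reference, M06-2X/def2-TZVP//B3LYP-D3(BJ)/def2-SVP gives a barrier, counted from the separated molecules, that is 4.2 kcal/mol higher, in electronic energy in the gas phase. Turning to the remaining single point, with B3LYP-D3(BJ)/def2-SVP as the reference, ωB97X-D/def2-TZVP//B3LYP-D3(BJ)/def2-SVP gives a barrier, counted from the separated molecules, that is 8.0 kcal/mol higher, in electronic energy in the gas phase.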